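`N#C[C:5]1=[C:10](c2cc(F)cc(F)c2)[O:7][C:6](=[O:9])[C:4]1=[O:1]`

I start with what is drawn. The ring has five atoms: C4, C5, C10, O7 and C6. C6 carries O9 as a carbonyl and sits between O7 and C4. C4 carries O1 as a second carbonyl. C5 bears the cyano group. C10 bears the difluorophenyl ring. Here is the step: `N#C[C:5]1=[C:10](c2cc(F)cc(F)c2)[O:7][C:6](=[O:9])[C:4]1=[O:1]>>N#C[C:5]([C:10](c1cc(F)cc(F)c1)=[O:7])=[C:4]=[O:1].[C-:6]#[O+:9]`

As drawn, from left to right, this step is a loss of carbon monoxide from a furan-2,3-dione to an alpha-oxoketene.

Now I read the bonds. O7-C6 breaks. C6-C4 breaks. C6 leaves with O9 as carbon monoxide, and C6-O9 rises to a triple bond. The remaining atoms open into a chain. C4-C5 rises to a double bond. C5-C10 drops to a single bond. O7-C10 rises to a double bond.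

Before any number, I recall what a blind forecaster made of this. The forecaster reasoned that C6-C4 was a weak bond. It reasoned that the neighbouring carbonyls would repel each other. The forecaster expected the ring to be thermally fragile. The cyano group should stabilise negative character at C5 and the ketene; the aryl ketone should conjugate with the new system. Both should lower the barrier. The forecaster reasoned that the strong carbon-oxygen triple bond and the ketene would repay the two broken sigma bonds. It expected relief from the carbonyl repulsion to help as well. The forecaster expected the step to be close to thermoneutral and slightly uphill in bare electronic energy.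

Now I need an energy. Here the level is ωB97M-V/def2-TZVP//B3LYP-D3(BJ)/def2-SVP in the gas phase, energies are told in electronic energy and a barrier is measured from the reactant at its lowest located minimum, save where something else is named. The calculation finds a 28.3 kcal/mol barrier above the reactant at its lowest located minimum, in electronic energy at ωB97M-V/def2-TZVP//B3LYP-D3(BJ)/def2-SVP in the gas phase. The blind forecast of 28.0 kcal/mol for the barrier in electronic energy above the reactant at its lowest located minimum at ωB97M-V/def2-TZVP//B3LYP-D3(BJ)/def2-SVP in the gas phase was 0.3 kcal/mol too low, which counts as a hit.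

I change the kind of energy, one term at a time. Zero-point energy comes in, and I have a 25.4 kcal/mol barrier above the reactant at its lowest located minimum, in electronic energy with zero-point energy at ωB97M-V/def2-TZVP//B3LYP-D3(BJ)/def2-SVP in the gas phase. Enthalpy is next, with a 26.2 kcal/mol barrier above the reactant at its lowest located minimum, in enthalpy at ωB97M-V/def2-TZVP//B3LYP-D3(BJ)/def2-SVP in the gas phase. Free energy is the next stop, and there the calculation has a 23.9 kcal/mol barrier above the reactant at its lowest located minimum, in free energy (harmonic, 1 atm) at ωB97M-V/def2-TZVP//B3LYP-D3(BJ)/def2-SVP in the gas phase. I treat the low modes after Grimme and get a 24.4 kcal/mol barrier above the reactant at its lowest located minimum, in free energy (low modes after Grimme, 1 atm) at ωB97M-V/def2-TZVP//B3LYP-D3(BJ)/def2-SVP in the gas phase.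

A standard state for a dissolved species fixes the concentration at which its free energy is counted. For the harmonic free energy, that choice brings a 23.9 kcal/mol barrier above the reactant at its lowest located minimum, in free energy (harmonic, 1 M) at ωB97M-V/def2-TZVP//B3LYP-D3(BJ)/def2-SVP in the gas phase. The low-mode treatment on that footing carries a 24.4 kcal/mol barrier above the reactant at its lowest located minimum, in free energy (low modes after Grimme, 1 M) at ωB97M-V/def2-TZVP//B3LYP-D3(BJ)/def2-SVP in the gas phase.

That settles the barrier. Now I go to where the step leads.

The path has a reaction energy of 14.0 kcal/mol between the minima at the two ends of the path, in electronic energy at ωB97M-V/def2-TZVP//B3LYP-D3(BJ)/def2-SVP in the gas phase. The calculation also has a reaction energy of 22.8 kcal/mol between the minima at the two ends of the path, in electronic energy at B3LYP-D3(BJ)/def2-SVP in the gas phase. The step has a reaction energy of 16.2 kcal/mol between the separate, relaxed molecules of the two sides, in electronic energy at ωB97M-V/def2-TZVP//B3LYP-D3(BJ)/def2-SVP in the gas phase. The blind forecast of 4.0 kcal/mol for the reaction energy in electronic energy between the separate, relaxed molecules of the two sides at ωB97M-V/def2-TZVP//B3LYP-D3(BJ)/def2-SVP in the gas phase was 12.2 kcal/mol too low.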